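Take nothing on trust; begin with what is drawn and ask of each labelled atom what it is. `C[C:9]1=[CH:3][C:11](=O)[CH:2]1O>>C/[C:9]([CH:3]=[C:11]=O)=[CH:2]\O` is the first reaction. Its reactant is one molecule, a ring of four carbon atoms, and all four carry a label. C9 is the ring carbon that bears the methyl group, and it is drawn with a double bond to C3. C3 is a ring carbon with one hydrogen, placed between C9 and C11. C11 is the carbonyl carbon, with its oxygen outside the ring. C2 is the remaining ring carbon: it has one hydrogen and the hydroxyl group, and it is joined to C11 on one side and to C9 on the other. The methyl carbon and the two oxygen atoms carry no label.

Check the arrow bond by bond. C2-C11 breaks, and with it the ring is open. C2-C9 rises to a double bond. C9-C3 drops to a single bond. C11-C3 rises to a double bond. No bond forms. What stands at the end is a chain. C11 now holds two double bonds, one to its oxygen and one to C3, which is a ketene end. C2, still with its hydroxyl group and its hydrogen, is the other end, doubly bonded to C9, and the methyl group has stayed on C9. Every hydrogen sits on the atom where it sat at the start. Count them on the reactant: three on the methyl carbon, one on C3, one on C2, one on the hydroxyl oxygen. That is six bonds to hydrogen, and the same six stand on the product side.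

`C#C[CH:4](N)[C-:1]=[NH2+:5]>>C#C/[C:4](N)=[CH:1]/[NH2:5]` is the second reaction. Here too one molecule stands on the left, an open chain this time. C4 is a carbon with four different neighbours: the ethynyl group, an amino group, the hydrogen H4 and the carbon C1. C1 is drawn with a formal negative charge, with no hydrogen of its own, and with a double bond to N5. N5 is a nitrogen with two hydrogens and a formal positive charge. H4 is the name for the one hydrogen that starts on C4.

Again bond by bond. C4-H4 breaks and C1-H4 forms: the hydrogen goes from one carbon to the carbon next to it. C4-C1 rises to a double bond. N5-C1 drops to a single bond. At the end both formal charges are gone, N5 is a plain amino nitrogen, and the new double bond between C4 and C1 carries a nitrogen at each end, with the ethynyl group untouched on C4. Count the hydrogens here as well: one on the ethynyl end, two on the amino group, H4 on C4, two on N5. That is six bonds to hydrogen on the left. On the right there are six again, but one of them is a different bond.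

Now side by side, read off the drawings alone. Each reaction starts from one neutral molecule and gives one isomer of it. In each, a single bond between two carbons becomes double and a double bond next to it becomes single. They part in much else: a ring against a chain, oxygen against nitrogen, formal charges in one drawing and none in the other, a carbon-carbon bond cut in one and a hydrogen handed over in the other.

On the point of which atoms take part, in the second reaction a hydrogen is among the atoms whose bonds form or break, in the first reaction none is; both start from one molecule and end as one. Each barrier is counted from the minimum at the reactant end of the path; all stand at ωB97M-V/def2-TZVP on geometries from B3LYP-D3(BJ)/def2-SVP in the gas phase. Zero-point and thermal terms come from a frequency calculation at B3LYP-D3(BJ)/def2-SVP, at 298.15 K. The first reaction's barrier in kcal/mol: electronic energy 25.7; with zero-point energy 24.1; enthalpy 24.1; free energy (harmonic, 1 atm) 23.9; free energy (low modes after Grimme, 1 M) 24.0. The barrier of the second reaction, kind by kind, in kcal/mol: 24.9 (electronic energy), 21.9 (with zero-point energy), 21.8 (enthalpy), 22.1 (free energy, harmonic, 1 atm), 22.1 (free energy, low modes after Grimme, 1 M). From 1 atm to 1 M neither free-energy barrier moves: in each reaction one species becomes one saddle point. The low modes' treatment after Grimme moves the first reaction's barrier by about +0.1 and the second's by about -0.1 kcal/mol in the last step, apart from the standard state.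

For the ring opening and the hydrogen shift, the calculation finds that adding zero-point energy moves the second reaction's barrier by -3.0 and the first reaction's by -1.6 kcal/mol: the second reaction's step is the lower by 1.4 kcal/mol. Six bonds to hydrogen were counted off each reactant, and above 2,500 cm-1 the first reaction has six modes in the reactant and six at the saddle point, the second six and five; in both the first count equals the number of bonds to hydrogen atoms. With C4-H4 among the bonds that break in the hydrogen shift, the modes above 2,500 cm-1 move the first reaction's barrier by +0.2 and the second's by -3.9 kcal/mol: the second reaction's part is the lower by 4.1 kcal/mol; all other modes together move the first's by -1.8 and the second's by +0.9 kcal/mol. Across pairs built like the ring opening and the hydrogen shift, the zero-point step is the lower where a hydrogen is among the atoms whose bonds form or break, as in 79 of 100 pairs of this kind. The modes above 2,500 cm-1 are the stretches of the bonds to hydrogen; in the second reaction the hydrogen whose bond breaks has no such stretch at the saddle point, and that stretch's zero-point energy comes off the barrier. Held against reactions of its own kind, the first reaction's zero-point step, -1.6 kcal/mol, lies between the first and the last tenth of the 2,894 reactions from one molecule with no hydrogen among the atoms whose bonds form or break, whose changing bonds close a ring of four: median -1.9, first and last tenth -3.3 and -0.8 kcal/mol. Next to other shifts of a hydrogen between two carbons, -3.0 kcal/mol is the second reaction's zero-point step; the 830 reactions from one molecule, where a hydrogen goes from carbon to carbon, have a median of -3.7, with the first tenth at -5.2 and the last at -2.7 kcal/mol: it lies between the two tenths. Ring opening and hydrogen shift set side by side at the end: the two barriers, within 1.0 kcal/mol of each other in electronic energy, lie 1.9 kcal/mol apart in free energy (low modes after Grimme, 1 M), the first reaction's the higher.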